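`CC(C)(C1OCCO1)[C:8]#[CH:3].C[S:6][OH:2]>>CC(C)(C1OCCO1)/[CH:8]=[CH:3]/[S@:6](C)=[O:2]`

`CC(C)(c1cccc(Cl)c1)[C:8]#[CH:3].C[S:6][OH:2]>>CC(C)(c1cccc(Cl)c1)/[CH:8]=[CH:3]/[S@:6](C)=[O:2]`

The two reactions drawn here belong to one class: read from left to right, each is a syn addition of a sulfenic acid to an alkyne over five centres, giving the vinyl sulfoxide.

One thing differs between the two drawings: the ring group on the quaternary carbon of the alkyne. In the 1,3-dioxolan-2-yl member, that carbon is bonded to a carbon lying between the two oxygens of a saturated ring. The ring has five atoms. In the 3-chlorophenyl member, it is bonded to a benzene ring with chlorine meta to the point of attachment.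

The rest of the two drawings is identical. Each alkyne is terminal: C3 carries a hydrogen, and C8 carries the quaternary carbon, which also holds two methyl groups. The partner is a sulfenic acid in which S6 carries a methyl group and the hydroxyl group made up of O2 and H2.

In both members, C8-H2 forms, C3-S6 forms and O2-H2 breaks. C8-C3 is drawn triple in the alkyne and double in the product. The sulfur-oxygen bond is drawn single in the acid and double in the product.

The changed group is attached to none of these reacting atoms. It hangs on the quaternary carbon, and its attachment atom lies two bonds from C8 and three from C3.

Each product has C3 bonded to the sulfinyl sulfur, which also carries oxygen and methyl, and C8 bonded to the former H2 and the quaternary carbon. Sulfur and the quaternary carbon are drawn trans across C8-C3.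

The kind of energy and the level stay the same throughout: electronic energy, at B3LYP-D3(BJ)/def2-SVP; each structure is the one optimised in the gas phase, and the solvent model is laid on it by a single point; a gap is called only where it is larger than 1.0 kcal/mol; the zero of both barriers is the separated molecules.

The barriers in the gas phase are 6.3 kcal/mol for the 1,3-dioxolan-2-yl member and 8.5 kcal/mol for the 3-chlorophenyl member; the gap is 2.2 kcal/mol, and the lower barrier is the 1,3-dioxolan-2-yl member's.

The 1,3-dioxolan-2-yl member's barrier stands at 9.9 kcal/mol and the 3-chlorophenyl member's at 11.3 kcal/mol in a conductor-like polarizable continuum model of acetonitrile, a gap of 1.4 kcal/mol with the 1,3-dioxolan-2-yl member as the lower.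

The barriers move by +3.6 kcal/mol for the 1,3-dioxolan-2-yl member and by +2.8 kcal/mol for the 3-chlorophenyl member between the gas phase and the conductor-like model of acetonitrile; taken as the 3-chlorophenyl member's barrier less the 1,3-dioxolan-2-yl member's, the gap is +2.2 kcal/mol in the gas phase and +1.4 kcal/mol in the conductor-like model of acetonitrile, a move of 0.8 kcal/mol.

Over 212 counted pairs, made of 169 reactions of this class, barriers move by 2.8 kcal/mol in the median, gaps by 0.3 kcal/mol, each taken without its sign; in eight of ten pairs the gap moves by 0.8 kcal/mol at most; where the gap is called in the gas phase, in 99 pairs, the order holds in the conductor-like model of acetonitrile in 84, turns in none and is too close to call in 15; the count holds this pair too.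

Should a further pair of this class come up, what the gap is in the gas phase serves as the estimate in the conductor-like model of acetonitrile, and 0.8 kcal/mol is what eight of ten keep within; against a gap's 0.3 kcal/mol, a barrier's own median move is 2.8 kcal/mol: twice as much or more; what is counted is how the change of medium carries through a pair, not the error of the continuum model.

This pair's gap moves by 0.8 kcal/mol, within the 0.8 kcal/mol that eight of ten keep; and the order stands: the lower barrier is the 1,3-dioxolan-2-yl member's in the gas phase and in the conductor-like model of acetonitrile.

How often such an estimate holds was counted on some computed cases of the class; for further cases it may hold less often.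

Outside that comparison, on the same geometries, the more reliable ωB97M-V/def2-TZVP gives gas-phase barriers of 13.3 kcal/mol for the 1,3-dioxolan-2-yl member and 14.7 kcal/mol for the 3-chlorophenyl member.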